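Two molecules are drawn side by side: `FC(F)(F)c1cccc(/[CH:5]=[CH:6]/[CH2:7][N:4]=[N+:2]=[N-:3])c1` and `CC(C)(C)/[CH:5]=[CH:6]/[CH2:7][N:4]=[N+:2]=[N-:3]`. In each, the three nitrogen atoms N4, N2 and N3 form an azide chain on the methylene carbon C7. C7 is joined to C6, and C6 is double-bonded to C5. The group on C5 is 3-(trifluoromethyl)phenyl in one molecule and tert-butyl in the other, and nothing else differs. The reaction is drawn as `FC(F)(F)c1cccc(/[CH:5]=[CH:6]/[CH2:7][N:4]=[N+:2]=[N-:3])c1>>FC(F)(F)c1cccc([C@@H:5]([N:3]=[N+:2]=[N-:4])[CH:6]=[CH2:7])c1`, and the tert-butyl member takes the same course. N3-C5 forms and N4-C7 breaks. C7-C6 rises to a double bond, and C6-C5 drops to a single bond. The varied group therefore sits directly on an atom that gains a bond.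

What does the change of group do to the barrier? Unless something else is named, an energy here is an electronic energy at ωB97M-V/def2-TZVP on geometries from B3LYP-D3(BJ)/def2-SVP in the gas phase, and a barrier is counted from the reactant at its lowest located minimum. In the calculation, going from the tert-butyl member to the 3-(trifluoromethyl)phenyl member raises the barrier in electronic energy above the reactant at its lowest located minimum at ωB97M-V/def2-TZVP//B3LYP-D3(BJ)/def2-SVP in the gas phase by 1.8 kcal/mol, from 26.3 kcal/mol to 28.1 kcal/mol.

What differs at the transition state, then? The group stands on C5. The bond to ask about next is N3-C5. Bond orders are Wiberg bond orders in the IAO basis, at B3LYP-D3(BJ)/def2-SVP. Side by side, the two members are about the same in the N3-C5 distance, the mean share of their change in bond order that the two forming and breaking bonds have made and the synchronicity, all at the transition state. Along the path, the transition state is central in both members.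

And the bond that breaks at C7? The optimised structures answer with the distances themselves: N4-C7 at the transition state of the tert-butyl member, 2.13 Å, is shorter than that bond at the transition state of the 3-(trifluoromethyl)phenyl member, 2.23 Å.

Within each member, how do N3-C5 and N4-C7 stand to each other? For the aryl group, N4-C7 at the transition state of the 3-(trifluoromethyl)phenyl member, 2.23 Å, is longer than N3-C5, 2.13 Å. In bond order, at the transition state of the 3-(trifluoromethyl)phenyl member, N4-C7 is further along than N3-C5. For the tert-butyl group, N3-C5 at the transition state of the tert-butyl member, 2.14 Å, and N4-C7, 2.13 Å, are about the same. In bond order, at the transition state of the tert-butyl member, N4-C7 is further along than N3-C5.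

Where does each member end up once the azide has moved to C5? As computed, the reaction energy in electronic energy between the separate, relaxed molecules of the two sides at ωB97M-V/def2-TZVP//B3LYP-D3(BJ)/def2-SVP in the gas phase for the tert-butyl member, -0.3 kcal/mol, is lower than that for the 3-(trifluoromethyl)phenyl member, 2.3 kcal/mol.

Beside the barriers above stands a second pair of barriers, and the barrier in electronic energy above the reactant at its lowest located minimum at B3LYP-D3(BJ)/def2-SVP in the gas phase for the tert-butyl member, 23.5 kcal/mol, is lower than that for the 3-(trifluoromethyl)phenyl member, 25.6 kcal/mol.

Which distance at the transition state goes along with the barrier in this pair?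

In this pair the lower barrier in electronic energy above the reactant at its lowest located minimum at ωB97M-V/def2-TZVP//B3LYP-D3(BJ)/def2-SVP in the gas phase goes with the shorter N4-C7 distance at the transition state.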